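At the reactant end of the path stand a nitrile sulfide and an alkyne, each still a molecule of its own, and the reaction as drawn reads `O=C[C:6]#[N+:7][S-:8].COC(=O)[C:4]#[C:9]C(F)(F)F>>COC(=O)[c:4]1[c:6](C=O)[n:7][s:8][c:9]1C(F)(F)F`.

As drawn, from left to right, this step is a 1,3-dipolar cycloaddition of a nitrile sulfide to an alkyne.

In the nitrile sulfide, C6 carries a formyl group and is joined by a triple bond to N7. N7 holds a formal positive charge. S8 is bound to N7 alone and holds a formal negative charge. In the alkyne, C4 and C9 share a triple bond; C4 carries a methyl ester group and C9 a trifluoromethyl group.

Now compare the two sides of the arrow. C6-C4 is a new bond, and S8-C9 is a new bond. On the left these links are absent; on the right the two molecules have become one. The product as drawn holds a five-membered ring of three carbons, one nitrogen and one sulfur, and it carries no formal charges. C6-N7 and C4-C9 are drawn as triple bonds on the left and as ring bonds on the right. The formyl, ester and trifluoromethyl groups all stay on the carbons that bore them.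

Two conventions carry all that comes next. Barriers are counted from the complex of the two partners; unless something else is named they are given in electronic energy, in the gas phase, at B3LYP-D3(BJ)/def2-SVP. Bond orders are Wiberg bond orders in the IAO basis.

The pairs of atoms to watch are C6 with C4 and S8 with C9. 2% into the stretch of the path in which the bonds change, the electronic energy at B3LYP-D3(BJ)/def2-SVP in the gas phase stands at 5.8 kcal/mol above the complex of the two partners; C6-C4 is 2.75 Å long (bond order 0.05), S8-C9 is 2.90 Å long (0.08).

How high is the barrier of this step? The calculation finds a barrier in electronic energy above the complex of the two partners at B3LYP-D3(BJ)/def2-SVP in the gas phase that comes to 8.1 kcal/mol. Right beside it stands a barrier in electronic energy above the complex of the two partners at ωB97M-V/def2-TZVP//B3LYP-D3(BJ)/def2-SVP in the gas phase that comes to 9.1 kcal/mol.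

Where on the path does the transition state lie? The transition state comes at 24% of the stretch of the path in which the bonds change. Judged by how far the bond changes have come, the transition state is early.

In how many stages does the path run? The path runs in one stage.

Do C6-C4 and S8-C9 change together or one after the other? At the transition state, S8-C9 and C6-C4 are about equally far along. C6-C4 is half changed at 50% of the stretch of the path in which the bonds change, and S8-C9 is half changed at 53% of that stretch.

Now to C6-C4 and S8-C9 again. 99% into the stretch of the path in which the bonds change, the electronic energy at B3LYP-D3(BJ)/def2-SVP in the gas phase stands at 59.7 kcal/mol below the complex of the two partners; C6-C4 is 1.47 Å long (bond order 1.17), S8-C9 is 1.86 Å long (1.09).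

At 99% of that stretch the path is not yet at its end: the energy there lies 20.1 kcal/mol above the minimum at the product end of the path. The step has a reaction energy in electronic energy between the minima at the two ends of the path at B3LYP-D3(BJ)/def2-SVP in the gas phase that comes to -79.8 kcal/mol. For steps much like this one the more reliable ωB97M-V/def2-TZVP puts the reaction energy about 11 kcal/mol lower than B3LYP-D3(BJ)/def2-SVP does, which would make it about -91 kcal/mol for this step.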